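Let us put the step on the board: `O=C(NCC[S@@+:7](Cc1cccc([O-])c1)[O-:2])c1c(Cl)cccc1Cl.[CH2:9](C=C)[Br:8]>>C=C[CH2:9][O:2][S@@+:7](CCNC(=O)c1c(Cl)cccc1Cl)Cc1cccc([O-])c1.[Br-:8]`. The forecaster pictured O2 coming in at C9 from the back and displacing bromide. It reasoned that the only real motion would be the collinear transfer of C9 between O2 and Br8.

In kind, the step is a halide displacement at carbon by an anion.

Reading the board, we see O2 bonded to S7 in the substrate and Br8 bonded to C9 in the allyl bromide. O2-C9 forms and C9-Br8 breaks. We note the formal charges as well: a plus on S7, a minus on O2 and a minus on the ring oxygen of the substrate. In the product O2 carries the allyl group, and the bromide stands alone.

Now we go back to the forecaster's reasoning on the height of the step. The forecaster judged O2 to be a weak and poorly basic nucleophile. It expected a costly product because a positive sulfur centre would sit beside the new bond. The forecaster reasoned that the remote charge on the ring oxygen would strengthen O2 as a donor through space. It also expected that negative charge to migrate towards the departing bromide, so that no neutral pair would have to pull apart into ions. The forecaster thought the vinyl group would help the carbon at the centre through overlap with the two changing bonds. Joining two species should cost free energy, and the forecaster assumed that this cost would come on top of the electronic barrier. The forecaster expected a fairly late transition state because the step would climb toward a charge-separated zwitterion and the departing bromide. It expected C9-Br8 to be stretched and O2-C9 to be partly formed at that point.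

Now let us turn to what the calculation has. Behind both energies and geometries stands a neural network potential, OrbMol v2. One convention for the board: gas-phase free energy (1 atm, 298 K, Grimme's treatment of low modes) is meant, measured from the isolated molecules, except where stated. For this step we write down a 28.7 kcal/mol barrier. The blind forecast of 23.0 kcal/mol for the barrier ended up 5.7 kcal/mol too low. Across the equation the calculation gives a reaction energy that comes to 34.4 kcal/mol between the separate, relaxed molecules of both sides. The path was traced from a single initial conformer.

Next we look at the bonds, with one word on language: GFN2-xTB provided both the charges and the Wiberg bond orders. The saddle point shows O2-C9 with a bond order of 0.41 at the transition state, C9-Br8 with a bond order of 0.33 and S7-O2 with a bond order of 1.48. Now the lengths. The allyl bromide has a C9-Br8 distance of 1.98 Å at the path's start. At the transition state we write C9-Br8 measuring 2.73 Å at the saddle point. The forecast of 2.45 Å for C9-Br8 turned out 0.28 Å too short. Now the other bond. The product has O2-C9 at 1.47 Å in the path's last minimum. The transition state has O2-C9 of length 1.85 Å in the transition state. The forecast of 1.98 Å for O2-C9 turned out 0.13 Å too long. The potential approximates ωB97M-V in def2-TZVPD.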